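Let us walk through this one slowly, and let us begin at the reactant end of the path, where every bond is still as drawn. The molecule is `C=[C:4]([C:6]#N)/[C:7](C)=[N:5]/O`. Look at what is attached to what. C4 carries a methylene end, the cyano group through C6, and the neighbouring carbon C7. C7 carries a methyl group and is doubly bonded to N5, and N5 bears the hydroxyl group.

Now put the product beside it: `C=[C:4]=[C:7](C)[N:5](O)[C:6]#N`. What has happened to the cyano group? It has left carbon and now stands on nitrogen. Read off the changes one at a time. N5-C6 forms. C4-C6 breaks. C7-C4 rises to a double bond, so C4 ends up in the middle of an allene unit. C7-N5 drops to a single bond. You can also see which atoms have to meet: C4, C7, N5 and C6, and at the transition state these reacting atoms form a ring of four atoms.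

That leaves you with questions that the drawings cannot settle. How high is the climb? Where on the way does the transition state lie? And where does each of the two bonds to C6 stand as you go along?

You need two conventions to follow the answers. For the energies, energies are given in electronic energy at B3LYP-D3(BJ)/def2-SVP in the gas phase, unless something else is named, and a barrier is counted from the minimum at the reactant end of the path. For the bonds, the bond orders are of Wiberg's kind, in the IAO basis.

Set out from the reactant end and keep your eye on C6 and its two partners, the carbon it is attached to and the nitrogen it is heading for. 24% into the stretch of the path in which the bonds change, the electronic energy at B3LYP-D3(BJ)/def2-SVP in the gas phase stands at 47.1 kcal/mol above the minimum at the reactant end of the path; N5-C6 is 1.88 Å long (bond order 0.24), C4-C6 is 1.51 Å long (0.99).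

What do you look at next? The top of the path, and its place on the way. According to the calculation, the transition state comes at 70% of the stretch of the path in which the bonds change. Stay with C6 there and read its two distances and bond orders. 70% into the stretch of the path in which the bonds change, the electronic energy at B3LYP-D3(BJ)/def2-SVP in the gas phase stands at 75.6 kcal/mol above the minimum at the reactant end of the path; N5-C6 is 1.48 Å long (bond order 0.89), C4-C6 is 1.88 Å long (0.47). As for the character of this saddle point, judged by how far the bond changes have come, the transition state is late.

How much does the whole climb cost, then? The path itself has a 75.6 kcal/mol barrier in electronic energy above the minimum at the reactant end of the path at B3LYP-D3(BJ)/def2-SVP in the gas phase. Taking the same geometries to the second method yields an 80.9 kcal/mol barrier in electronic energy above the minimum at the reactant end of the path at ωB97M-V/def2-TZVP//B3LYP-D3(BJ)/def2-SVP in the gas phase.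

You asked about the two bonds to C6 as well, so here is where each reaches its midpoint. For the new bond, N5-C6 is half changed at 48% of the stretch of the path in which the bonds change. For the old one, C4-C6 is half changed at 66% of that stretch. Is there any resting place along the way? In the computed profile, the path has a single stage.

Finally, go on to the end of the stretch and look once more at C6, now attached to nitrogen, and at the allene carbon it has left. 100% into the stretch of the path in which the bonds change, the electronic energy at B3LYP-D3(BJ)/def2-SVP in the gas phase stands at 56.5 kcal/mol above the minimum at the reactant end of the path; N5-C6 is 1.37 Å long (bond order 1.11), C4-C6 is 2.29 Å long (0.07).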